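In `COC(=O)C[c:11]1[n:4][n:7][cH:1][n:3][n:6]1.C[CH:2]=[CH2:8]>>COC(=O)C[C@@:11]12[N:4]=[N:7][C@@H:1]([N:3]=[N:6]1)[C@H:2](C)[CH2:8]2`, the ring carbon C11 carries a methylene group linked to the ester group, and the ring carbon C1 carries only hydrogen. C11 is flanked by N4 and N6, and C1 by N3 and N7. On the alkene, C2 carries the methyl group and C8 is the terminal methylene end.

As drawn, from left to right, this step is a Diels-Alder reaction of an azine with an alkene or allene.

Two bonds form, C11-C8 and C1-C2. C8-C2 drops to a single bond, and N6-N3 and N4-N7 each rise to a double bond.

The forecaster reasoned that the ester-bearing methylene on C11 would keep the ring poor in electrons. The forecaster judged propene a plain alkene of limited reactivity. The methyl-bearing C2 next to the hydrogen-bearing C1 should spare the approach any penalty. The barrier should sit in the usual range for an unactivated alkene with such a ring. The forecaster reasoned that the new sigma bonds would outweigh the lost pi bonds and the weak stabilisation of the ring. The bridged framework should exact only a small price. The forecaster concluded that the step would be clearly exothermic in electronic energy but not enormously so.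

Here the level is ωB97M-V/def2-TZVP//B3LYP-D3(BJ)/def2-SVP in the gas phase, energies are told in electronic energy and a barrier is measured from the separated molecules, save where something else is named.

The calculation gives a barrier of 12.5 kcal/mol above the separated molecules, in electronic energy at ωB97M-V/def2-TZVP//B3LYP-D3(BJ)/def2-SVP in the gas phase. The blind forecast of 20.0 kcal/mol for the barrier in electronic energy above the separated molecules at ωB97M-V/def2-TZVP//B3LYP-D3(BJ)/def2-SVP in the gas phase was 7.5 kcal/mol too high.

The first correction brings a barrier of 14.8 kcal/mol above the separated molecules, in electronic energy with zero-point energy at ωB97M-V/def2-TZVP//B3LYP-D3(BJ)/def2-SVP in the gas phase.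

The enthalpy of activation is the enthalpy difference between the saddle point and the separated molecules, in which zero-point energy, thermal energy and the pressure-volume term join the electronic energy.

For this step the figure is a barrier of 13.7 kcal/mol above the separated molecules, in enthalpy at ωB97M-V/def2-TZVP//B3LYP-D3(BJ)/def2-SVP in the gas phase. The next kind of energy yields a barrier of 29.0 kcal/mol above the separated molecules, in free energy (harmonic, 1 atm) at ωB97M-V/def2-TZVP//B3LYP-D3(BJ)/def2-SVP in the gas phase. With the low modes treated apart, the saddle point stands at a barrier of 28.7 kcal/mol above the separated molecules, in free energy (low modes after Grimme, 1 atm) at ωB97M-V/def2-TZVP//B3LYP-D3(BJ)/def2-SVP in the gas phase. The other standard state gives the harmonic treatment a barrier of 27.2 kcal/mol above the separated molecules, in free energy (harmonic, 1 M) at ωB97M-V/def2-TZVP//B3LYP-D3(BJ)/def2-SVP in the gas phase. For the low-mode treatment, that standard state comes to a barrier of 26.8 kcal/mol above the separated molecules, in free energy (low modes after Grimme, 1 M) at ωB97M-V/def2-TZVP//B3LYP-D3(BJ)/def2-SVP in the gas phase.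

Where does the step lead?

The path shows a -19.3 kcal/mol reaction energy between the minima at the two ends of the path, in electronic energy at B3LYP-D3(BJ)/def2-SVP in the gas phase. It closes with a -24.2 kcal/mol reaction energy between the minima at the two ends of the path, in electronic energy at ωB97M-V/def2-TZVP//B3LYP-D3(BJ)/def2-SVP in the gas phase. The step also has a -27.6 kcal/mol reaction energy between the separate, relaxed molecules of the two sides, in electronic energy at ωB97M-V/def2-TZVP//B3LYP-D3(BJ)/def2-SVP in the gas phase. The blind forecast of -24.0 kcal/mol for the reaction energy in electronic energy between the separate, relaxed molecules of the two sides at ωB97M-V/def2-TZVP//B3LYP-D3(BJ)/def2-SVP in the gas phase was 3.6 kcal/mol too high.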